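What sits where? Nothing can be trusted before that is settled, and the drawing settles it: `C[C@@H:8]1[CH:1]=[CH:6][S:7]1>>C/[CH:8]=[CH:1]/[CH:6]=[S:7]`. Which atoms carry anything besides hydrogen? On the left, C8 carries the methyl group and one hydrogen, and it is bonded to S7 and to C1. C1 and C6 each carry one hydrogen and share the ring double bond. S7 bears no group at all and closes the four-membered ring between C6 and C8. On the right the same atoms form an open chain with the methyl group still on C8. Comparing the two sides, S7-C8 breaks, S7-C6 rises to a double bond, C1-C8 rises to a double bond, and C6-C1 drops to a single bond.

The step drawn here, read from left to right, is a four-electron ring opening of a 2H-thiete.

From the structures alone, how hard should this opening be? The forecaster reasoned that a carbon-sulfur bond would be weaker and longer than a carbon-carbon bond and would be easy to stretch. The forecaster reasoned that the lone pairs on sulfur would interact well with the growing pi system. The forecaster thought that the methyl group on C8 would give slight help as the carbon-sulfur bond loosened. It expected a barrier below that of the all-carbon opening. The forecaster judged that the new carbon-sulfur double bond would be a weak pi bond, so that the driving force should be moderate. It concluded that the transition state should sit midway along the path. The motion should be a single concerted twist and stretch, with no plateau of intermediate character.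

None of this is a number yet. Three things have to be settled: how high, where, and in how many stages. Before any height can be weighed, its terms need fixing: the level is B3LYP-D3(BJ)/def2-SVP in the gas phase and the energies are given in electronic energy, unless something else is named; a barrier is counted from the minimum at the reactant end of the path. The same care applies to any statement on how far a bond has moved: charges are IAO charges and bond orders are Wiberg bond orders in the IAO basis.

The atoms to watch are S7 and C8. Take a point on the way up: how far apart do they stand there, how much bond order do they share, and at what energy? At 25% of the stretch of the path in which the bonds change the electronic energy at B3LYP-D3(BJ)/def2-SVP in the gas phase is 15.0 kcal/mol above the minimum at the reactant end of the path, with S7-C8 at 2.23 Å (bond order 0.85).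

How high is the top of the path? The calculation arrives at a barrier in electronic energy above the minimum at the reactant end of the path at B3LYP-D3(BJ)/def2-SVP in the gas phase that comes to 20.8 kcal/mol. Beside it stands a barrier in electronic energy above the minimum at the reactant end of the path at ωB97M-V/def2-TZVP//B3LYP-D3(BJ)/def2-SVP in the gas phase that comes to 26.5 kcal/mol. As to the height, the blind forecast of 27.0 kcal/mol for the barrier in electronic energy above the minimum at the reactant end of the path at B3LYP-D3(BJ)/def2-SVP in the gas phase came out 6.2 kcal/mol too high.

Where along the path does that top lie? The transition state comes at 57% of the stretch of the path in which the bonds change. And the bond that breaks, where does it stand in its own change? S7-C8 reaches half of its change at 59% of that stretch. The blind forecast that the transition state would be central holds: judged by how far the bond changes have come, the transition state is central.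

How many stages does the path have? The forecast that the path would run in one stage holds: along the path the bonds change in one stage.

One thing still needs checking: how much bond order do S7 and C8 keep at the far edge of the stretch, and how much energy is still in the molecule there? At 99% of the stretch of the path in which the bonds change the electronic energy at B3LYP-D3(BJ)/def2-SVP in the gas phase is 11.4 kcal/mol above the minimum at the reactant end of the path, with S7-C8 at 2.75 Å (bond order 0.19). The point at 99% of that stretch is not the path's end: its energy stands 20.6 kcal/mol above the minimum at the product end of the path. The step as a whole carries a -9.2 kcal/mol reaction energy in electronic energy between the minima at the two ends of the path at B3LYP-D3(BJ)/def2-SVP in the gas phase.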